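`O=[C:8]=[CH:1]Br.C[CH:3]=[O:4]`

Two bonds have to be made here, and two others change without being broken. C1-C3 forms between the two molecules, C8-O4 forms between them as well, C1-C8 drops to a single bond and C3-O4 drops to a single bond. The whole change is written `O=[C:8]=[CH:1]Br.C[CH:3]=[O:4]>>C[C@H:3]1[C@@H:1](Br)[C:8](=O)[O:4]1`.

One molecule is bromoketene, `O=[C:8]=[CH:1]Br`. C8 is its central carbon, doubly bound to an unlabelled oxygen on one side and to C1 on the other, and it bears no hydrogen. C1 is the end carbon and carries the bromine and one hydrogen. The other molecule is acetaldehyde, `C[CH:3]=[O:4]`. C3 is its carbonyl carbon, with a methyl group and the aldehyde hydrogen on it, and O4 is its carbonyl oxygen, which bears nothing else.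

The product, `C[C@@H:3]1[O:4][C:8](=O)[C@@H:1]1Br`, is a lactone built on a four-membered ring. That ring holds three carbons and one oxygen. Going round it, the atoms run O4, C3, C1, C8 and back to O4. Every atom of the two molecules is still present, and each group can be traced. The bromine stays on C1, which keeps its hydrogen and stands between C3 and C8. The methyl group stays on C3, which keeps the aldehyde hydrogen and is bound to O4. The unlabelled oxygen stays on C8 as the carbonyl oxygen of the lactone, outside the ring. O4 ends as the ring oxygen, with C3 and C8 as its two neighbours. As drawn, the product has two stereocentres, C1 and C3, on neighbouring ring carbons, one bearing the bromine and the other the methyl group, each with a defined configuration.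

As drawn, this reaction is a [2+2] cycloaddition of a ketene with a carbonyl compound to a beta-lactone; a card of that class is counted over 30 such reactions that we have computed ourselves, each with a path that joins its two ends; all of them pair a monosubstituted ketene with an aliphatic aldehyde, come from parent structures in which the group on the ketene's end carbon and the group on the aldehyde's carbonyl carbon are varied, and have 7 to 9 non-hydrogen atoms in all. Energies are electronic energies at ωB97M-V/def2-TZVP//B3LYP-D3(BJ)/def2-SVP in the gas phase; a barrier counts from the separated molecules. From 11.7 kcal/mol to 23.1 kcal/mol run the middle eight tenths of the card's barriers; the median of all is 18.2 kcal/mol. The card's test on itself: each member is left out in turn and given the median of the others; the mean absolute error is 3.0 kcal/mol, and 50% of the estimates lie within two kcal/mol. For this reaction the estimate, the median of the other members, is 18.2 kcal/mol. Computed for this reaction itself, the barrier is 19.6 kcal/mol. Among the card's barriers this one lies inside the span that holds eight of ten. At 1.4 kcal/mol too low, the estimate's miss is smaller than the card's mean error of 3.0 kcal/mol. At the saddle point, C1-C3 measures 2.32 Å to 2.46 Å in eight of ten of the card's reactions, 2.40 Å by the card's estimate and 2.31 Å in the calculation; C8-O4 measures 1.59 Å to 1.80 Å in eight of ten of the card's reactions, 1.73 Å by the card's estimate and 1.79 Å in the calculation. The saddle point is early, judged by how far the bond changes have come.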